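The ring of `CC(C)C[c:4]1[n:6][n:1][cH:5][n:9][n:8]1` carries an isobutyl group on C4 and a hydrogen on C5, and these two ring carbons are the ones that gain bonds in the reaction as drawn, `CC(C)C[c:4]1[n:6][n:1][cH:5][n:9][n:8]1.C[C:7]#[CH:11]>>CC(C)C[C@@:4]12[N:6]=[N:1][C@@H:5]([N:9]=[N:8]1)[CH:11]=[C:7]2C`. The methyl member uses `[CH:11]#[C:7]C`, with the methyl group on C7 and a hydrogen on C11. The hydrogen member uses `[CH:7]#[CH:11]`, with a hydrogen on each of these carbons. The one change sits directly on a reacting atom. C4-C7 forms at the varied carbon, joining it to the ring carbon with the isobutyl group, and C5-C11 forms at the unchanged end of the alkyne.

The blind forecaster reasoned that a methyl group would push density into the triple bond and raise the energy of its filled orbital. It reasoned that the empty orbital of the ring would accept that density, and it expected the methyl member to have the lower barrier. The forecaster guessed a size for the gap as well. Unless something else is named, an energy here is an electronic energy at ωB97M-V/def2-TZVP on geometries from B3LYP-D3(BJ)/def2-SVP in the gas phase and a barrier is counted from the separated molecules. The blind forecast that the methyl member would have the lower barrier does not hold: the barrier in electronic energy above the separated molecules at ωB97M-V/def2-TZVP//B3LYP-D3(BJ)/def2-SVP in the gas phase for the hydrogen member, 18.0 kcal/mol, is lower than that for the methyl member, 19.7 kcal/mol. On the size of the gap, the blind forecast of 1.5 kcal/mol for the gap by which the methyl member would lie below the other, both barriers taken in electronic energy above the separated molecules at ωB97M-V/def2-TZVP//B3LYP-D3(BJ)/def2-SVP in the gas phase, came out 3.2 kcal/mol too large. Between the two members, the barrier in electronic energy above the separated molecules at ωB97M-V/def2-TZVP//B3LYP-D3(BJ)/def2-SVP in the gas phase of the methyl member lies 1.7 kcal/mol above that of the hydrogen member.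

By bond order is meant the Wiberg bond order in the IAO basis, by charge the IAO charge, at B3LYP-D3(BJ)/def2-SVP. The transition states come next, beginning at the carbon that was changed. The bond at that carbon is C4-C7. C4-C7 at the transition state of the hydrogen member, 2.20 Å, is shorter than that bond at the transition state of the methyl member, 2.37 Å. The partner bond at the unchanged end is C5-C11. C5-C11 at the transition state of the methyl member, 2.05 Å, is shorter than that bond at the transition state of the hydrogen member, 2.15 Å. Inside one transition state the two bonds can also be set against each other: C4-C7 at the transition state of the hydrogen member, 2.20 Å, is longer than C5-C11, 2.15 Å. At the transition state of the hydrogen member, C5-C11 and C4-C7 are about equally far along. In the other member, C5-C11 at the transition state of the methyl member, 2.05 Å, is shorter than C4-C7, 2.37 Å. As for the position along the path, the transition state is early in both members.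

Where the step ends is the next question. On the product side, the reaction energy in electronic energy between the separate, relaxed molecules of the two sides at ωB97M-V/def2-TZVP//B3LYP-D3(BJ)/def2-SVP in the gas phase for the hydrogen member, -39.1 kcal/mol, is lower than that for the methyl member, -36.9 kcal/mol.

The charges remain, beginning with the two ring carbons that receive the new bonds. The two members are about the same in the charge on C4 and the charge on C5, all at the transition state. The changed carbon itself is C7. At that atom, the charge on C7 at the transition state of the hydrogen member, -0.16 e, is more negative than that at the transition state of the methyl member, 0.02 e. The unchanged alkyne carbon is C11. The charge on C11 at the transition state of the hydrogen member, -0.16 e, is more positive than that at the transition state of the methyl member, -0.20 e. Does the charge on C11 at the transition state go along with the barrier? In this pair the lower barrier in electronic energy above the separated molecules at ωB97M-V/def2-TZVP//B3LYP-D3(BJ)/def2-SVP in the gas phase goes with the less negative charge on C11 at the transition state.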